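`C(O[C:10]([N:4]1[C@H:5]([CH3:3])[CH2:6][N:9]([CH2:7][CH2:2]1)[CH:1]1CCCCC1)=[O:8])[C@@H]1N(S(c2ccc(Cl)cc2)(=O)=O)[C@H](c2ccccc2)CCC1`

Rings come first. I see a piperazine ring, a piperidine ring, a cyclohexyl ring, a phenyl ring and a chlorophenyl ring. The piperazine is my focus. Its N4 carries a carbamate, and C10 of that carbamate leads through an oxygen and a methylene group to a carbon of the piperidine. The piperidine nitrogen holds a sulfonyl group, and the chlorophenyl ring hangs from that sulfur. The phenyl ring sits on a piperidine carbon beside that nitrogen. N9 of the piperazine bonds to C1 of the cyclohexyl ring, and C5 carries the methyl C3.

Here is the whole molecule: `C(O[C:10]([N:4]1[C@H:5]([CH3:3])[CH2:6][N:9]([CH2:7][CH2:2]1)[CH:1]1CCCCC1)=[O:8])[C@@H]1N(S(c2ccc(Cl)cc2)(=O)=O)[C@H](c2ccccc2)CCC1`.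

I read the moving part off the labels: C5-C6-N9-C7-C2-N4, the piperazine ring itself. The step is a piperazine ring leaving its chair. Every bond stays in place, and the drawing of the start serves for the end. Both energies and geometries come from OrbMol v2, a neural network potential. I fix the start in my mind. The chair is the one in which C3 on C5 is axial and C1 on N9 is equatorial. Whether this chair is the lower of the two was not computed. From the chair the ring moves to a boat-like form. The step stops short of the inverted chair, which was not calculated.

The forecaster began at N4, whose carbamate held it almost flat and tied it to the carbonyl, and took this as the reason the methyl C3 sat axial, clear of the carbamate plane. That flat N4 also seemed to soften the ring a little, as torsions around it cost less than those around a tetrahedral centre. The forecaster then judged that leaving the chair had to eclipse bonds along the C5-C6 and C2-C7 edges, and that this torsional strain set most of the barrier. The cyclohexyl group was expected to stay pseudo-equatorial while N9 adjusted by slight inversion, and the methyl had to stay roughly perpendicular to the carbamate plane, which limited the available twist forms. The distant sulfonamide and piperidine portion, reached only through the carbamate oxygen, was allowed just minor dispersion changes, perhaps with a slight fold in the gas phase. The forecaster therefore placed the barrier a little under that of a plain carbocycle, and put a twist-boat above the chair by a good part of that barrier.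

Now I open the calculation. The potential mimics ωB97M-V with def2-TZVPD. I check the geometry before any energy, and I take the ring nitrogens in turn. The sum of the three bond angles at N9 reads 333° at the transition state, against about 330° in the chair and about 340° in the boat-like form. The departure from flat about N4-C10 is about 5° in the transition state. Now I turn to the energies. The zero is the starting minimum, in gas-phase electronic energy. The path crosses a 9.4 kcal/mol barrier. The path began from one initial conformer. On the barrier the forecaster said 9.8 kcal/mol, which is 0.4 kcal/mol too high. Counted from the start, the final form is 5.9 kcal/mol higher. The boat-like form sits behind a return barrier of 3.5 kcal/mol. For end minus start the forecast was 5.5 kcal/mol, 0.4 kcal/mol too low.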